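Which way round does this alkyne add to this ring, and how high is the barrier each way?

Let us begin with the two molecules as drawn. The ring `O=C1CC[N+:8](=[CH2:4])[N-:6]1` has five ring atoms. N6 carries the formal negative charge and stands next to the carbonyl carbon. N8, its neighbour in the ring, carries the formal positive charge and holds the methylene carbon C4 outside the ring by a double bond. The alkyne `C[C:2]#[C:5]c1cccc(F)c1` has two different ends: C2 bears a methyl group, and C5 bears a meta-fluorophenyl ring.

The ring thus offers two ends, C4 and N6, and the alkyne offers two carbons, C2 and C5. They can be paired in two ways. Path 2 is drawn as `O=C1CC[N+:8](=[CH2:4])[N-:6]1.C[C:2]#[C:5]c1cccc(F)c1>>C[C:2]1=[C:5](c2cccc(F)c2)[CH2:4][N:8]2CCC(=O)[N:6]21`: C4-C5 forms and N6-C2 forms. Path 1 is drawn as `O=C1CC[N+:8](=[CH2:4])[N-:6]1.C[C:2]#[C:5]c1cccc(F)c1>>C[C:2]1=[C:5](c2cccc(F)c2)[N:6]2C(=O)CC[N:8]2[CH2:4]1`: C4-C2 forms and N6-C5 forms. On both paths C4-N8 drops to a single bond, C2-C5 drops from a triple to a double bond, and a new ring joins C4, N8, N6, C2 and C5. The difference lies in which alkyne carbon ends up on N6: the methyl-bearing one on path 2, the aryl-bearing one on path 1.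

What would one expect from the structures alone? The forecaster reasoned that C4 was the electrophilic end of the ring and N6 the nucleophilic end. It reasoned that N6 should bond to C2 because the aryl ring would then delocalize the charge developing on C5. It argued that N6 was buried in its ring beside the carbonyl group. The aryl-bearing carbon should therefore cost more to bring toward N6 than the methyl-bearing carbon would. The forecaster thought that the exposed C4 could approach the aryl-bearing carbon with small penalty. The forecaster expected that path 2 would have the lower barrier. It also guessed a size for the gap between the two barriers.

Unless the sentence names something else, read every energy as electronic energy at ωB97M-V/def2-TZVP on geometries from B3LYP-D3(BJ)/def2-SVP in the gas phase and every barrier as measured from the separated molecules. The blind forecast that path 2 would have the lower barrier holds: the barrier in electronic energy above the separated molecules at ωB97M-V/def2-TZVP//B3LYP-D3(BJ)/def2-SVP in the gas phase on path 1, 11.6 kcal/mol, is higher than that on path 2, 9.8 kcal/mol. Now the size of the gap. The blind forecast of 2.5 kcal/mol for the gap by which path 2 would lie below the other, both barriers taken in electronic energy above the separated molecules at ωB97M-V/def2-TZVP//B3LYP-D3(BJ)/def2-SVP in the gas phase, came out 0.7 kcal/mol too large, which counts as a hit.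

Stated directly, the barrier in electronic energy above the separated molecules at ωB97M-V/def2-TZVP//B3LYP-D3(BJ)/def2-SVP in the gas phase of path 1 lies 1.8 kcal/mol above that of path 2. Path 2 is favoured over path 1, of the paths computed.

What do the two saddle points look like? By bond order is meant the Wiberg bond order in the IAO basis, by charge the IAO charge, at B3LYP-D3(BJ)/def2-SVP. The transition state is early in both paths. The two paths are about the same in the mean share of their change in bond order that the two forming bonds have made, the charge on C4 and the charge on N6, all at the transition state.

One measure does set the two saddle points apart: the synchronicity at the transition state of path 2, 0.86, is larger than that at the transition state of path 1, 0.65. As for the two forming bonds, at the transition state of path 1, C4-C2 is further along than N6-C5.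

Next come the two alkyne carbons. Path 2 has C5 with a charge of -0.12 e at the transition state of path 2 beside C2 with a charge of 0.03 e. Path 1 has C2 with a charge of -0.07 e at the transition state of path 1 beside C5 with a charge of -0.02 e.

Beyond the saddle points lie the two products: the reaction energy in electronic energy between the separate, relaxed molecules of the two sides at ωB97M-V/def2-TZVP//B3LYP-D3(BJ)/def2-SVP in the gas phase on path 2, -58.6 kcal/mol, is lower than that on path 1, -56.0 kcal/mol.

One pair of barriers remains: the barrier in electronic energy above the separated molecules at B3LYP-D3(BJ)/def2-SVP in the gas phase on path 2, 6.0 kcal/mol, and that on path 1, 6.1 kcal/mol, are about the same.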